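Let us begin with what the forecaster had in front of it: the structures, the bonds that change, the level and the medium. It had no number of the calculation. We write the step on the board: `O(Cc1ccccc1)[C@@H]1[C@H:4](O)[C@@H:7]([O:9][C:5](=[O:8])C)O[C@@H]1COC(c1c(n(Cc2ccccc2)nn1)C)=O>>C[C:5](=[O:9])[OH:8].c1c(Cn2nnc(c2C)C(=O)OC[C@@H]2[C@H](OCc3ccccc3)[C:4](=[CH:7]O2)O)cccc1`. In kind, the step is a loss of acetic acid from an acetate.

We read the drawing together. In the reactant, C7 carries O9 of the acetate group and the ring oxygen, and the neighbouring C4 carries H4 and a hydroxyl group. Between the two sides, O8-H4 forms, while O9-C7 and C4-H4 break. In the drawn products, C7-C4 has risen to a double bond, C5-O9 has risen to a double bond, and C5-O8 has dropped to a single bond.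

From the structures the forecaster reasoned that the carbon-oxygen bond would stretch first and that the transition state would carry ion-pair character. It pictured an acetate-like fragment beside a cationic carbon. The forecaster reasoned that the ring oxygen could donate a lone pair into a developing cation at C7. That donation should lower the barrier below that of a simple secondary alkyl acetate, and it should push the transition state toward advanced cleavage of O9-C7. The forecaster thought that the hydroxyl on C4 and the nearby benzyloxy group would withdraw electron density and slightly destabilize the cation. It also thought that the ring would have to flatten at some cost. The forecaster reasoned that the gas phase would offer no support for separated charge. It thought that the loss of a molecule would add little to the free energy of activation because the transition state should be tight and cyclic. It expected the proton to sit near the centre of its transfer and slightly closer to the acceptor.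

Now we turn to the calculation. The energies and structures were produced by OrbMol v2, a neural network potential. The potential was fitted to ωB97M-V in def2-TZVPD. A small network taught on like steps at the potential's target DFT level adjusted the electronic energies and left the geometries unchanged. The zero is the minimum at the start of the path, in gas-phase free energy (low modes after Grimme, 298 K, 1 atm).

The next question is how high the barrier comes. The computation gives a 38.2 kcal/mol barrier. The blind forecast of 40.0 kcal/mol for the barrier lay 1.8 kcal/mol too high. Beside it stands a 13.0 kcal/mol reaction energy, between the minima at either end, where the products remain together as one complex. The barrier is that of one starting conformer.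

Now we look at the bonds in the saddle point. Wiberg bond orders are those of GFN2-xTB. Around H4, the saddle point shows a C4-H4 bond order of 0.50 in the transition state and an O8-H4 bond order of 0.34. Around C5, we find a C5-O8 bond order of 1.37 and a C5-O9 bond order of 1.55. At C7, the same structure has a C7-C4 bond order of 1.25 and an O9-C7 bond order of 0.15.

We move on to the distances. In the reactant we read an O9-C7 distance of 1.44 Å at the path's start, and at the saddle point we read an O9-C7 distance of 2.27 Å in the transition state. The guess of 2.20 Å for O9-C7 proved 0.07 Å too short. On the carbon that gives up the hydrogen, the reactant has C4-H4 measuring 1.09 Å in the path's first minimum, and the saddle point has C4-H4 at 1.28 Å at the saddle. On the oxygen that receives it, the product has an O8-H4 separation of 0.98 Å in the path's last minimum, and the saddle point has an O8-H4 length of 1.35 Å at the saddle point. The guess of 1.30 Å for O8-H4 turned out 0.05 Å too short. The guess that the proton would sit slightly closer to the acceptor did not hold, as H4 lies closer to C4 than to O8 at the saddle point. The correction enters the electronic energy only, and the thermal terms are the potential's own.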